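`Clc1cccc([S@@:1]([CH2:7][CH:8]=[CH2:6])=[O:3])c1`

Which bonds change when this allyl aryl sulfoxide rearranges, and what sits at its reacting atoms?

Start with the drawing: S1 carries the oxygen O3, a benzene ring with chlorine meta to the sulfur, and the allyl chain through its methylene carbon C7; C7 is joined to C8, which is double-bonded to the terminal methylene carbon C6: `Clc1cccc([S@@:1]([CH2:7][CH:8]=[CH2:6])=[O:3])c1>>Clc1cccc([S:1][O:3][CH2:6][CH:8]=[CH2:7])c1`. As drawn, from left to right, this step is a [2,3]-sigmatropic rearrangement of an allylic sulfoxide or selenoxide (the Mislow-Evans type).

C6 and C7 each bear two hydrogens, and C8 bears one. The reactant is a sulfoxide with its sulfur drawn as a stereocentre. The product is a sulfenate ester, in which O3 stands between S1 and the allyl chain, and no stereocentre is drawn at sulfur. C6-O3 forms and C7-S1 breaks. C8-C7 rises to a double bond, C6-C8 drops to a single bond, and S1-O3 drops to a single bond. C6, the bare alkene end of the reactant, becomes the carbon bearing oxygen, and C7 becomes the new alkene end. At the saddle point the reacting atoms S1, O3, C6, C8 and C7 form a ring of five atoms.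

A solvent model enters by single points alone, on the geometries optimised in the gas phase; barriers are told in electronic energy, at B3LYP-D3(BJ)/def2-SVP; the zero of every barrier is the reactant at its lowest located minimum. For this step a barrier of 11.4 kcal/mol in the gas phase stands beside one of 14.0 kcal/mol in a conductor-like polarizable continuum model of acetonitrile, a shift of +2.6 kcal/mol with the change of medium. Across the 157 steps counted in this class, the shift of the barrier has +2.8 kcal/mol as its median and +1.9 kcal/mol to +3.4 kcal/mol as the span of eight in ten; this step, itself counted, lies within that span. Turning to a further step of this class, add 2.8 kcal/mol to its barrier in the gas phase to estimate the one in the conductor-like model of acetonitrile; the margin that goes with the estimate is 0.9 kcal/mol (so far does the span reach from its median); that margin is on the change of medium alone. With this step's own numbers the rule reads 11.4 kcal/mol plus 2.8 kcal/mol, or 14.2 kcal/mol, while the conductor-like model of acetonitrile gives 14.0 kcal/mol, so that 0.2 kcal/mol lies between the two, inside the margin; had nothing been added, 2.6 kcal/mol would lie between the two. On the same geometries the more reliable ωB97M-V/def2-TZVP gives this step a gas-phase barrier of 23.6 kcal/mol.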